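What does the chain look like before anything moves? On seeing `C[C:1](=[CH2:6])/[C:5](N)=[NH+:3]\[CH2-:9]`, the forecaster thought of a ring closure along five atoms. The drawn structure gives this much: C9 is a methylene carbon with a formal negative charge, bonded to N3, which carries the formal positive charge. N3 is doubly bonded to C5, C5 bears an amino group and is singly bonded to C1, and C1 bears a methyl group and the double bond to the methylene end C6. The product `C[C:1]1=[C:5](N)[NH:3][CH2:9][CH2:6]1` is a neutral ring of five atoms. C9-C6 forms, and in the drawing the C6-C1 double bond moves to sit between C1 and C5, while C5-N3 drops to a single bond.

How high should the climb be? The forecaster reasoned that both formal charges would be cancelled inside one molecule, and it reasoned that this should give a large driving force. It thought that the carbanion end should be a strong nucleophile. The forecaster argued that the amino and methyl groups would make the alkene end a less willing partner. It expected the cost to lie in turning the two chain ends toward each other and in giving up the delocalisation of the ylide. The forecaster concluded that the barrier should be low.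

Where on the path should the saddle point lie? The forecaster reasoned that a step releasing so much energy should have an early transition state. It expected the new bond to be long there still.

What has to be known next is the geometry. The calculation gives C9-C6 at 2.50 Å at the transition state, against C9-C6 at 1.55 Å at the product end of the path. How much bonding does that separation carry? A convention is needed here: charges are IAO charges and bond orders are Wiberg bond orders in the IAO basis, at B3LYP-D3(BJ)/def2-SVP. The calculation then gives a C9-C6 bond order of 0.43 at the transition state, and C9-C6 has made 31% of its change in bond order. Along the rest of the chain it finds a C9-N3 bond order of 1.27, a C6-C1 bond order of 1.44 and a C5-C1 bond order of 1.38. What of the charge on the carbanion end? The calculation puts a charge of -0.34 e on C9 at the reactant end of the path and a charge of -0.29 e on C9 at the transition state. As for intermediates, the path runs in one stage.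

Now the energies, and again a convention: what follows is electronic energy at ωB97M-V/def2-TZVP on geometries from B3LYP-D3(BJ)/def2-SVP in the gas phase wherever nothing else is named, with each barrier counted from the minimum at the reactant end of the path. The calculation gives a barrier of 10.0 kcal/mol in electronic energy above the minimum at the reactant end of the path at ωB97M-V/def2-TZVP//B3LYP-D3(BJ)/def2-SVP in the gas phase. Across the whole step it gives a reaction energy of -48.8 kcal/mol in electronic energy between the minima at the two ends of the path at ωB97M-V/def2-TZVP//B3LYP-D3(BJ)/def2-SVP in the gas phase.

The verdicts go item by item. On the barrier: the blind forecast of 12.0 kcal/mol for the barrier in electronic energy above the minimum at the reactant end of the path at ωB97M-V/def2-TZVP//B3LYP-D3(BJ)/def2-SVP in the gas phase came out 2.0 kcal/mol too high, which counts as a hit. On the place of the saddle point: the blind forecast that the transition state would be early holds: this is an early transition state. On the length of the new bond: the blind forecast of 2.25 Å for C9-C6 at the transition state came out 0.25 Å too short.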